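Start with the groups on the reacting atoms in `CC(C)Oc1cc[n:8][c:9]([N:2]=[N+:4]=[N-:6])c1>>CC(C)Oc1cc[n:8]2[c:9](c1)[n:2][n:4][n:6]2`. The azide chain hangs on C9 through N2, and C9 is the ring carbon next to the ring nitrogen N8. The isopropoxy group sits on the same ring, para to N8. So the far end of the chain, N6, and the ring nitrogen N8 belong to one molecule, and you have no second partner to bring in. Which new bond do you need? N8-N6 forms, and no bond breaks. The product carries a five-membered ring fused to the six-membered one.

The step drawn here, read from left to right, is an azide-tetrazole ring closure.

What would you expect from the structures alone? The forecaster reasoned that the oxygen would push electron density onto N8 and make it a better nucleophile. The forecaster assumed that the azide chain would first have to turn toward N8 and that this would add to the barrier. The forecaster expected the closure to release energy because the new ring should be aromatic and the oxygen substituent should stabilize the fused form.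

So how high is the barrier? To keep the count straight, energies are given in electronic energy at ωB97M-V/def2-TZVP//B3LYP-D3(BJ)/def2-SVP in the gas phase, unless something else is named, and a barrier is counted from the reactant at its lowest located minimum. The calculation arrives at a 19.5 kcal/mol barrier in electronic energy above the reactant at its lowest located minimum at ωB97M-V/def2-TZVP//B3LYP-D3(BJ)/def2-SVP in the gas phase. The blind forecast of 23.0 kcal/mol for the barrier in electronic energy above the reactant at its lowest located minimum at ωB97M-V/def2-TZVP//B3LYP-D3(BJ)/def2-SVP in the gas phase came out 3.5 kcal/mol too high.

From where else can you count? The path has a starting point of its own, and from it you get a 19.5 kcal/mol barrier in electronic energy above the minimum at the reactant end of the path at ωB97M-V/def2-TZVP//B3LYP-D3(BJ)/def2-SVP in the gas phase.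

Now what happens when you change the level and leave the structures alone? Keeping the structures of the saddle point and of the minima on both sides as B3LYP-D3(BJ)/def2-SVP gave them, the barrier in electronic energy above the reactant at its lowest located minimum in the gas phase is 20.0 kcal/mol at B3LYP-D3(BJ)/def2-SVP, 20.3 kcal/mol at PBE0-D3(BJ)/def2-SVP, 19.6 kcal/mol at PBE0-D3(BJ)/def2-TZVP, 21.3 kcal/mol at ωB97X-D/def2-SVP and 19.5 kcal/mol at ωB97M-V/def2-TZVP. Take each one against the level of the geometry. For the first pair, going from B3LYP-D3(BJ)/def2-SVP to PBE0-D3(BJ)/def2-SVP//B3LYP-D3(BJ)/def2-SVP, in electronic energy in the gas phase, moves the barrier, counted from the reactant at its lowest located minimum, by 0.3 kcal/mol, which counts as about the same. With the triple-zeta basis, going from B3LYP-D3(BJ)/def2-SVP to PBE0-D3(BJ)/def2-TZVP//B3LYP-D3(BJ)/def2-SVP, in electronic energy in the gas phase, moves the barrier, counted from the reactant at its lowest located minimum, by 0.5 kcal/mol, which counts as about the same. On the third comparison, going from B3LYP-D3(BJ)/def2-SVP to ωB97X-D/def2-SVP//B3LYP-D3(BJ)/def2-SVP, in electronic energy in the gas phase, raises the barrier, counted from the reactant at its lowest located minimum, by 1.3 kcal/mol.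

Where does the step lead? The path closes with a reaction energy of -4.3 kcal/mol in electronic energy between the minima at the two ends of the path at ωB97M-V/def2-TZVP//B3LYP-D3(BJ)/def2-SVP in the gas phase. A second count comes to a reaction energy of -4.3 kcal/mol in electronic energy between the separate, relaxed molecules of the two sides at ωB97M-V/def2-TZVP//B3LYP-D3(BJ)/def2-SVP in the gas phase. A third stands at a reaction energy of 1.4 kcal/mol in electronic energy between the minima at the two ends of the path at B3LYP-D3(BJ)/def2-SVP in the gas phase. The blind forecast of -5.0 kcal/mol for the reaction energy in electronic energy between the separate, relaxed molecules of the two sides at ωB97M-V/def2-TZVP//B3LYP-D3(BJ)/def2-SVP in the gas phase came out 0.7 kcal/mol too low, which counts as a hit.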